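`C[O:2][C:4]Cc1cccnc1.CC[SiH3:3]`

How far has each bond around C4 come by the time the transition state is reached?

I start from the drawing: `C[O:2][C:4]Cc1cccnc1.CC[SiH3:3]>>CC[SiH2:3][C@@H:4](Cc1cccnc1)[O:2]C`

As drawn, from left to right, this step is an insertion of a singlet carbene into the Si-H bond of a hydrosilane.

Partner A is `C[O:2][C:4]Cc1cccnc1`, which bears O2 and C4, and partner B is `CC[SiH3:3]`, which bears Si3 and H3.

I read the atoms one by one. C4 carries two bonds as drawn, one to O2 and one to a methylene carbon. The methylene carbon is attached to a six-membered ring with one nitrogen. O2 carries a methyl group. Si3 carries an ethyl group and three hydrogens, and H3 is one of those three. Two bonds form, C4-Si3 and C4-H3. One breaks, Si3-H3. In the product, C4 carries four different neighbours: silicon, hydrogen, oxygen and the methylene carbon. That gives me three bonds to follow.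

My questions are plain. Is there an intermediate on the way? Which new bond has come further at the saddle point? Which partner gives up electrons? What does it cost to bend each partner? I leave these open and go to the structure.

The optimised transition state has 2.33 Å for C4-Si3 and 2.05 Å for C4-H3 and 1.53 Å for Si3-H3 at the transition state. The breaking bond starts with Si3-H3 measuring 1.50 Å at the reactant end of the path. The forming bonds finish with C4-Si3 measuring 1.91 Å at the product end of the path and C4-H3 measuring 1.11 Å.

Lengths give me one view, and I want a second. By bond order is meant the Wiberg bond order in the IAO basis, by charge the IAO charge, at B3LYP-D3(BJ)/def2-SVP.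

I take the forming bonds now. C4-Si3 has covered 38% of the way to its product bond order at the transition state. C4-H3 has covered 16% of the way to its product bond order. Which of them has come further? At the transition state, C4-Si3 is further along than C4-H3, and the bond order of C4-Si3 at the transition state, 0.33, is larger than that of C4-H3, 0.15.

And the breaking bond? Si3-H3 has covered 19% of the way to its product bond order at the transition state. C4-Si3 is further along than Si3-H3 at the transition state.

Does an intermediate stand on the way? The path runs in one stage.

Where does the saddle point lie between the two ends? On average the three forming and breaking bonds stand at 24% of their change in bond order at the transition state, and the transition state is early.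

Now the electrons. Which partner gives them? Partner A has given up 0.05 e of charge at the transition state, and partner B has taken up 0.05 e of charge at the transition state. The orbitals are the next thing I check. The gap from the HOMO of partner A to the LUMO of partner B at B3LYP-D3(BJ)/def2-SVP, 6.5 eV, is smaller than the gap from the HOMO of partner B to the LUMO of partner A at B3LYP-D3(BJ)/def2-SVP, 7.0 eV.

I move on to energies. The setting, unless another is named: free energy (low modes after Grimme, 1 atm), ωB97M-V/def2-TZVP//B3LYP-D3(BJ)/def2-SVP, the gas phase, with a barrier measured from the separated molecules.

What does bending cost? The electronic distortion energy of partner A at B3LYP-D3(BJ)/def2-SVP in the gas phase, 2.0 kcal/mol, is smaller than that of partner B, 6.5 kcal/mol. Between the bent partners I find an electronic interaction energy of -12.5 kcal/mol between the two distorted partners at the transition state at B3LYP-D3(BJ)/def2-SVP in the gas phase.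

How high is the climb? The calculation gives a barrier of 13.0 kcal/mol in free energy (low modes after Grimme, 1 atm) above the separated molecules at ωB97M-V/def2-TZVP//B3LYP-D3(BJ)/def2-SVP in the gas phase.

Where does the step end? Computed, it closes with a reaction energy that comes to -53.4 kcal/mol in free energy (low modes after Grimme, 1 atm) between the separate, relaxed molecules of the two sides at ωB97M-V/def2-TZVP//B3LYP-D3(BJ)/def2-SVP in the gas phase.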